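The forecaster had the two drawn structures, the list of bonds that change, and the note that the transition state is a boat. It had no geometry and no energy. The reactant is `C=CCOc1cccc(COC)c1`, an allyl aryl ether with a methoxymethyl group on the ring, and the product is `C=CC[C@@H]1C(=O)C=CC=C1COC`. With labels the step reads `COC[c:9]1[cH:5]cc[c:7]([O:4][CH2:1][CH:2]=[CH2:10])[cH:6]1>>COC[C:9]1=[CH:5]C=C[C:7](=[O:4])[C@H:6]1[CH2:10][CH:2]=[CH2:1]`.

From the drawing alone the bookkeeping is plain. C6-C10 forms. O4-C1 breaks. C7-O4 rises to a double bond, and C1-C2 rises to a double bond. C2-C10 drops to a single bond. C6 ends up carrying four single bonds and becomes a stereocentre. The methoxymethyl group stands on C9, which is the ring neighbour of C6. The atoms C6, C7, O4, C1, C2 and C10 make up the six-membered ring of the transition state, and C5-C9 lies outside it.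

The forecaster reasoned that giving up the benzene ring's special stability should make the climb harder than in an all-aliphatic relative. It expected the boat shape to cost something extra through eclipsing and poorer orbital alignment. It also thought that the methoxymethyl group next to the attacked carbon would press a little on the incoming allyl end, and that this would add a further small amount. The forecaster assumed that the group's electronic influence would be slight. On the bond lengths, the forecaster argued that the oxygen and the ring could spread out the charge developing at O4, so that cleavage at oxygen should be the easier part. It therefore expected the carbon-oxygen bond to be stretched beyond a normal single bond yet still present, and it expected the new carbon-carbon contact to be the longer of the two. The forecaster thought that weaker overlap in the boat would lengthen that contact a touch further. As to the look of the saddle point, the forecaster judged that it would be central.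

Now the calculation, starting with geometry. At the ends of the path the optimised structures have an O4-C1 distance of 1.42 Å at the reactant end of the path and a C6-C10 distance of 1.57 Å at the product end of the path, which are the ordinary single bonds to hold the saddle point against. For the new carbon-carbon bond the saddle point shows a C6-C10 distance of 2.26 Å at the transition state. The forecast of 2.28 Å for C6-C10 came out 0.02 Å too long, which counts as a hit. The ether bond stands at an O4-C1 distance of 2.17 Å. On this second length, the forecast of 1.98 Å for O4-C1 came out 0.19 Å too short.

How far has each bond come? A word on definitions: the bond orders are of Wiberg's kind, in the IAO basis and the charges are IAO charges, at B3LYP-D3(BJ)/def2-SVP. In these terms the computed structure has a C6-C10 bond order of 0.34 at the transition state and an O4-C1 bond order of 0.27. Expressed as progress, C6-C10 has covered 37% of the way to its product bond order, while O4-C1 has covered 72% of the way to its product bond order. The allyl unit in between carries a C1-C2 bond order of 1.52 and a C2-C10 bond order of 1.43. On the ring side there is a C7-O4 bond order of 1.46 next to a C6-C7 bond order of 1.18. The oxygen goes from O4 with a charge of -0.33 e at the reactant end of the path to O4 with a charge of -0.45 e at the transition state. The two forming and breaking bonds have made 54% of their change in bond order on average. Regarding where the saddle point lies along the path, the blind forecast that the transition state would be central holds: the saddle point is central.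

That leaves the energies, and here what follows is free energy (harmonic, 1 atm) at M06-2X/def2-TZVP on geometries from B3LYP-D3(BJ)/def2-SVP in the gas phase wherever nothing else is named, with each barrier counted from the reactant at its lowest located minimum. The transition state computed for this step is a boat; the chair lies lower in energy. The dienone side comes out with a 10.0 kcal/mol reaction energy in free energy (harmonic, 1 atm) between the separate, relaxed molecules of the two sides at M06-2X/def2-TZVP//B3LYP-D3(BJ)/def2-SVP in the gas phase. For the climb itself the calculation finds a barrier of 44.4 kcal/mol in free energy (harmonic, 1 atm) above the reactant at its lowest located minimum at M06-2X/def2-TZVP//B3LYP-D3(BJ)/def2-SVP in the gas phase. The blind forecast of 38.5 kcal/mol for the barrier in free energy (harmonic, 1 atm) above the reactant at its lowest located minimum at M06-2X/def2-TZVP//B3LYP-D3(BJ)/def2-SVP in the gas phase came out 5.9 kcal/mol too low.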